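Question: the two reactants below can close one five-membered ring by an exo or an endo approach; which of the two has the lower barrier, and by what gap?

Start from the drawn structures. The first reactant is `C/[N+:5]([O-:9])=[CH:8]/c1ccc(F)cc1`. Its carbon C8 carries a hydrogen and the para-fluorophenyl ring, its nitrogen N5 carries a methyl group and a formal positive charge, and its oxygen O9 carries a formal negative charge. The second reactant is `C/[CH:1]=[CH:4]/[N+](=O)[O-]`. Its carbon C1 carries a methyl group, and its carbon C4 carries the nitro group. The two substituents stand trans across the double bond.

The bonds that must change can be read from the reaction `C/[N+:5]([O-:9])=[CH:8]/c1ccc(F)cc1.C/[CH:1]=[CH:4]/[N+](=O)[O-]>>C[N:5]1[O:9][C@@H:4]([N+](=O)[O-])[C@H:1](C)[C@H:8]1c1ccc(F)cc1`. C8-C1 forms and O9-C4 forms. C8-N5 drops to a single bond, and C1-C4 drops to a single bond. The reacting atoms C8, N5, O9, C4 and C1 make a ring of five atoms, which is also the ring of the product. The fork lies in the name of the approach, for both paths make these two new bonds. The exo path gives `C[C@@H:1]1[C@@H:8](c2ccc(F)cc2)[N:5](C)[O:9][C@H:4]1[N+](=O)[O-]`. The endo path gives `C[C@H:1]1[C@@H:8](c2ccc(F)cc2)[N:5](C)[O:9][C@@H:4]1[N+](=O)[O-]`. The two products differ in the configuration at C1 and C4 relative to C8.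

What would one expect from the structures alone? The forecaster reasoned that the endo approach would bring the nitro group close to the nitrone oxygen and to the methyl group on nitrogen. It reasoned that the oxygens of the nitro group and the nitrone oxygen would both carry negative charge, so that like charges should repel there. The forecaster judged that any compensating orbital overlap of the nitro group with the nitrone nitrogen would be weak. In the forecaster's view the exo approach would leave only the methyl group of the alkene near the nitrone. The forecaster therefore expected the exo path to have the lower barrier, by a clear margin.

Now the transition states. A word on the measure comes before the bonds: the bond orders are of Wiberg's kind, in the IAO basis, at B3LYP-D3(BJ)/def2-SVP. On the position along the path, the calculation finds that the transition state is central in both paths. For the two new bonds of one path it finds that at the endo transition state, C8-C1 is further along than O9-C4. Set side by side, the two paths are about the same in the mean share of their change in bond order that the two forming bonds have made, the share of its change in bond order that C8-C1 has made, the share of its change in bond order that O9-C4 has made and the synchronicity, all at the transition state.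

Next the energies, with their convention: what follows is electronic energy at M06-2X/def2-TZVP on geometries from B3LYP-D3(BJ)/def2-SVP in the gas phase wherever nothing else is named, with each barrier counted from the separated molecules. On the question of which approach costs what, the blind forecast that the exo path would have the lower barrier does not hold: the barrier in electronic energy above the separated molecules at M06-2X/def2-TZVP//B3LYP-D3(BJ)/def2-SVP in the gas phase on the endo path, 16.0 kcal/mol, is lower than that on the exo path, 17.9 kcal/mol. The calculation finds that the barrier in electronic energy above the separated molecules at M06-2X/def2-TZVP//B3LYP-D3(BJ)/def2-SVP in the gas phase of the endo path lies 1.9 kcal/mol below that of the exo path. On the size of the margin, the blind forecast of 1.5 kcal/mol for the gap by which the exo path would lie below the other, both barriers taken in electronic energy above the separated molecules at M06-2X/def2-TZVP//B3LYP-D3(BJ)/def2-SVP in the gas phase, came out 3.4 kcal/mol too large. The verdict on the fork is that the endo path is favoured over the exo path, of the paths computed.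

Two checks remain. For the product side, the calculation finds that the reaction energy in electronic energy between the separate, relaxed molecules of the two sides at M06-2X/def2-TZVP//B3LYP-D3(BJ)/def2-SVP in the gas phase on the exo path, -31.0 kcal/mol, and that on the endo path, -30.7 kcal/mol, are about the same. For the barriers taken with the method of the geometries, it finds that the barrier in electronic energy above the separated molecules at B3LYP-D3(BJ)/def2-SVP in the gas phase on the endo path, 8.9 kcal/mol, is lower than that on the exo path, 10.9 kcal/mol.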